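Which groups sit on the reacting atoms of `c1ccc([N-:2][N+:7]#[CH:8])cc1` and `FC(F)(F)[N:5]=[CH2:3]`? In the nitrile imine a phenyl ring sits on N2, and C8 carries one hydrogen. In the imine a trifluoromethyl group sits on N5, and C3 is a methylene end with two hydrogens.

What stands on the other side? One molecule, `FC(F)(F)[N:5]1[CH:8]=[N:7][N:2](c2ccccc2)[CH2:3]1`, with a ring of five atoms: three nitrogens and two carbons.

As drawn, from left to right, this step is a 1,3-dipolar cycloaddition of a nitrile imine to an imine.

How are the atoms of the nitrile imine joined? They form an open chain of N2, N7 and C8. N2 bears a formal negative charge, N7 bears a formal positive charge, and N7 is triply bonded to the end carbon C8. The imine is neutral as drawn, with a double bond between N5 and C3.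

Which bonds are new on the product side? Two bonds form, C8-N5 and N2-C3. The carbon end of the chain is joined to the nitrogen of the imine, and the nitrogen end of the chain is joined to the methylene carbon.

Which bonds are gone? No pair of bonded atoms is parted on the way to the product. C8-N7 is a triple bond in the nitrile imine and a double bond in the product, and N5-C3 drops to a single bond.

What surrounds the new bonds in the product? C3 stands between the two substituted nitrogens N2 and N5, and N7 carries no substituent. The product is drawn with no formal charges.

The energies are electronic, in the gas phase; both levels are run on one set of geometries, from B3LYP-D3(BJ)/def2-SVP; a reaction energy is the difference between the separate, relaxed molecules of the two sides.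

At B3LYP-D3(BJ)/def2-SVP this step's reaction energy is -62.5 kcal/mol; at ωB97M-V/def2-TZVP it is -64.8 kcal/mol: a shift of -2.3 kcal/mol.

Over 49 counted steps of this class, the same change of level shifts the reaction energy by -3.0 kcal/mol in the median, by -4.9 kcal/mol to -1.7 kcal/mol in eight of ten; this step is among those counted and lies inside that span.

For a further step of this class, the reaction energy at ωB97M-V/def2-TZVP is estimated as the one at B3LYP-D3(BJ)/def2-SVP less 3.0 kcal/mol, usually to within 1.9 kcal/mol, as far as that span reaches from the median; it is the shift's spread that the margin measures: how near either level comes to the true value is another matter.

This step by the rule: -62.5 kcal/mol less 3.0 kcal/mol comes to -65.5 kcal/mol; the value computed at ωB97M-V/def2-TZVP is -64.8 kcal/mol; the difference, 0.7 kcal/mol, is inside the margin.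

How often such an estimate holds was counted on some computed cases of the class; for further cases it may hold less often.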